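On both sides of this step the cyclohexane, its acetamido arm and the amide link to the pyridine stay exactly as drawn, and you asked how the pyrazole gets past that pyridine. Here is the molecule: `[CH2:5]1CCCCn2[c:2]1[c:4](-[c:7]1[cH:6]c(nc[c:10]1[Cl:3])NC(=O)[C@H]1CCC[C@@H](NC(=O)C)C1)[cH:1]n2`. A neural network potential named OrbMol v2 yielded both energies and geometries. Start with the labels. C4 belongs to the pyrazole and C7 to the pyridine, and the bond between them is the part that moves. The pyridine also carries the amide nitrogen, on the carbon between C6 and the ring nitrogen. The pyrazole shares the bond from C2 to its ring nitrogen with a ring whose other atoms are saturated carbons. No bond forms or breaks: this is a turn around the bond between two aromatic rings, through the plane. Next to the axis, C1 bears a hydrogen, C2 belongs to a fused ring, C6 bears a hydrogen and C10 bears a chlorine. H5 sits on the saturated carbon attached to C2. Going through the plane brings C2 past C6 and C1 past C10. Only this passage was computed, not the one that brings C2 past C10. What does the drawing leave open? How far do the rings turn from one another at each point, which contacts tighten on each edge, does the axis bond stretch, does the angle at C4 open, and what does the passage cost in energy, going and coming back? Take the shape first. The twist about C4-C7 reads 6° at the top, against about 40° at the outset and about 40° at the finish. At the top the dihedral angle C2-C4-C7-C10 comes to 173°. At the top, where C2 meets C6, H5···H6 is down to 1.85 Å. On the edge where C1 faces C10, the closest contact at the top is H1···Cl3 at 2.46 Å. C4-C7 measures 1.47 Å at the top, against 1.46 Å at the outset and 1.47 Å at the finish. At the top the angle C2-C4-C7 comes to 128°; it is 126° at the outset and 126° at the finish. The potential stands in for ωB97M-V in def2-TZVPD. Now turn to the energies. Numbers mean gas-phase electronic energy, counted from the starting minimum. The path crosses a saddle point 5.8 kcal/mol above the start. The path was followed from a single starting conformer. The step ends 1.0 kcal/mol above its start. The finish then faces a return barrier of 4.8 kcal/mol.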